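`C[CH:3]=[N+:1]=[N-:9].COc1ccc(C[C:4]#[CH:7])cc1`

The ring in which the bonds change has five atoms, C3, N1, N9, C4 and C7, and the step is drawn as `C[CH:3]=[N+:1]=[N-:9].COc1ccc(C[C:4]#[CH:7])cc1>>COc1ccc(C[C:4]2=[CH:7][C@H:3](C)[N:1]=[N:9]2)cc1`. As drawn, from left to right, this step is a 1,3-dipolar cycloaddition of a diazo compound to an alkyne.

What must happen to these five atoms? C3 carries a methyl group and a hydrogen and is joined to N1, and N1 is joined to N9. C4 and C7 are the two ends of the triple bond: C4 carries the methylene group with the methoxy-substituted benzene ring, and C7 carries a hydrogen. C3-C7 forms and N9-C4 forms, and these two new bonds close the ring. C3-N1 drops to a single bond. C7-C4, triple in the alkyne, stands double in the product.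

How high is the barrier of this step? From which point is it counted, and how far does its value move with the way the energies are obtained? A barrier is a difference between two energies, so both ends of that difference have to be named. Unless something else is named, barriers are counted from the separated molecules and given in electronic energy, in the gas phase, at ωB97M-V/def2-TZVP//B3LYP-D3(BJ)/def2-SVP. The step then has a 14.6 kcal/mol barrier at ωB97M-V/def2-TZVP//B3LYP-D3(BJ)/def2-SVP in the gas phase, in electronic energy, above the separated molecules.

What other starting point does the path offer? Ahead of the saddle point the two partners sit together in a complex, the minimum at the reactant end of the path. The same saddle point also carries a 17.2 kcal/mol barrier at ωB97M-V/def2-TZVP//B3LYP-D3(BJ)/def2-SVP in the gas phase, in electronic energy, above the complex of the two partners.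

How far apart do the two zeros lie at the level of the optimised geometries? Counted from the complex of the two partners the barrier in electronic energy at B3LYP-D3(BJ)/def2-SVP in the gas phase is 3.9 kcal/mol higher than counted from the separated molecules. The depth of the complex is no sharp number here: in a double-zeta basis close partners borrow each other's basis functions, and that lowers both the complex and the transition state by a few kcal/mol against the separated molecules.

What does the choice of level do to one and the same saddle point? The geometries stay, and the energies alone are taken anew. With the saddle point and the minima on both sides kept as optimised at B3LYP-D3(BJ)/def2-SVP, the barrier in electronic energy above the separated molecules in the gas phase comes to 11.4 kcal/mol at B3LYP-D3(BJ)/def2-SVP, 9.9 kcal/mol at B3LYP-D3(BJ)/6-31G(d), 16.3 kcal/mol at M06-2X/def2-TZVP, 12.3 kcal/mol at PBE0-D3(BJ)/def2-TZVP and 14.6 kcal/mol at ωB97M-V/def2-TZVP.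

Each of these values can then be set against the one from the level of the geometry. The same functional with another basis set comes first. Going from B3LYP-D3(BJ)/def2-SVP to B3LYP-D3(BJ)/6-31G(d)//B3LYP-D3(BJ)/def2-SVP, in electronic energy in the gas phase, lowers the barrier, counted from the separated molecules, by 1.5 kcal/mol. The next comparison brings in another functional and another basis set. Going from B3LYP-D3(BJ)/def2-SVP to M06-2X/def2-TZVP//B3LYP-D3(BJ)/def2-SVP, in electronic energy in the gas phase, raises the barrier, counted from the separated molecules, by 4.9 kcal/mol. One more comparison of that kind remains. Going from B3LYP-D3(BJ)/def2-SVP to PBE0-D3(BJ)/def2-TZVP//B3LYP-D3(BJ)/def2-SVP, in electronic energy in the gas phase, moves the barrier, counted from the separated molecules, by 0.9 kcal/mol: the two values count as about the same.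

Where does the step lead once the saddle point is passed? The product holds the closed ring, with C3 bearing the methyl group and C4 bearing the methylene group. The path ends with a -54.0 kcal/mol reaction energy at B3LYP-D3(BJ)/def2-SVP in the gas phase, in electronic energy, between the minima at the two ends of the path. The step shows a -58.2 kcal/mol reaction energy at ωB97M-V/def2-TZVP//B3LYP-D3(BJ)/def2-SVP in the gas phase, in electronic energy, between the minima at the two ends of the path.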